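Two bonds have to be made in `N#CC[N:4]=[N+:1]=[N-:3].C[C:7]#[C:2]C1OCCO1>>C[c:7]1[n:4](CC#N)[n:1][n:3][c:2]1C1OCCO1`: N4-C7 and N3-C2. None has to be broken outright. In the azide `N#CC[N:4]=[N+:1]=[N-:3]`, N4 carries the cyanomethyl group, N1 stands in the middle of the chain and N3 is its terminal atom. In the alkyne `C[C:7]#[C:2]C1OCCO1`, C7 carries a methyl group and C2 carries a five-membered ring with two oxygen atoms. N4 ends up bonded to C7, and N3 ends up bonded to C2. The product `Cc1c(C2OCCO2)nnn1CC#N` carries a five-membered ring of three nitrogen atoms and two carbon atoms, with the cyanomethyl group on a ring nitrogen and the methyl group on the neighbouring ring carbon. As drawn, from left to right, this step is a 1,3-dipolar cycloaddition of an azide to an alkyne.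

The saddle point and the minima on both sides were optimised at B3LYP-D3(BJ)/def2-SVP, and each further level in this account is a single point on those geometries. Here the level is B3LYP-D3(BJ)/def2-SVP in the gas phase, energies are told in electronic energy and a barrier is measured from the complex of the two partners, save where something else is named. Three questions are open. What does a change of level do to the barrier for closing N4-C7 and N3-C2? How high is that barrier at each level? And what reaction energy does each level assign to the step?

The dispersion term is the place to begin. At B3LYP-D3(BJ)/def2-SVP, in electronic energy, the D3(BJ) dispersion term moves the barrier, counted from the complex of the two partners, by 0.9 kcal/mol: the two values count as about the same. The basis set comes next, with the functional kept. From B3LYP-D3(BJ)/def2-SVP to B3LYP-D3(BJ)/6-31G(d)//B3LYP-D3(BJ)/def2-SVP the barrier, counted from the complex of the two partners, falls by 1.7 kcal/mol; both barriers are in electronic energy in the gas phase. A change of functional with the basis set kept is the third case. From B3LYP-D3(BJ)/def2-SVP to ωB97X-D/def2-SVP//B3LYP-D3(BJ)/def2-SVP the barrier, counted from the complex of the two partners, rises by 3.1 kcal/mol; both barriers are in electronic energy in the gas phase. That same functional can then be paired with another basis set. From B3LYP-D3(BJ)/def2-SVP to ωB97X-D/def2-TZVP//B3LYP-D3(BJ)/def2-SVP the barrier, counted from the complex of the two partners, rises by 4.6 kcal/mol; both barriers are in electronic energy in the gas phase. The remaining level differs from the geometry's own in functional and in basis set. From B3LYP-D3(BJ)/def2-SVP to M06-2X/6-311+G(d,p)//B3LYP-D3(BJ)/def2-SVP the barrier, counted from the complex of the two partners, rises by 4.5 kcal/mol; both barriers are in electronic energy in the gas phase.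

Now the barriers themselves, in the same order of levels. The geometry's own level assigns the step a 21.1 kcal/mol barrier above the complex of the two partners, in electronic energy at B3LYP-D3(BJ)/def2-SVP in the gas phase. With the dispersion term removed, the calculation has a 22.0 kcal/mol barrier above the complex of the two partners, in electronic energy at B3LYP/def2-SVP//B3LYP-D3(BJ)/def2-SVP in the gas phase. The change of basis set brings a 19.4 kcal/mol barrier above the complex of the two partners, in electronic energy at B3LYP-D3(BJ)/6-31G(d)//B3LYP-D3(BJ)/def2-SVP in the gas phase. The change of functional brings a 24.2 kcal/mol barrier above the complex of the two partners, in electronic energy at ωB97X-D/def2-SVP//B3LYP-D3(BJ)/def2-SVP in the gas phase. Its pairing with the other basis set comes to a 25.7 kcal/mol barrier above the complex of the two partners, in electronic energy at ωB97X-D/def2-TZVP//B3LYP-D3(BJ)/def2-SVP in the gas phase. The remaining level yields a 25.6 kcal/mol barrier above the complex of the two partners, in electronic energy at M06-2X/6-311+G(d,p)//B3LYP-D3(BJ)/def2-SVP in the gas phase.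

What of the other end of the path, where N4-C7 and N3-C2 stand as finished ring bonds? The geometry's own level assigns the step a reaction energy that comes to -69.0 kcal/mol between the minima at the two ends of the path, in electronic energy at B3LYP-D3(BJ)/def2-SVP in the gas phase. With the dispersion term removed, the calculation has a reaction energy that comes to -67.5 kcal/mol between the minima at the two ends of the path, in electronic energy at B3LYP/def2-SVP//B3LYP-D3(BJ)/def2-SVP in the gas phase. The change of basis set brings a reaction energy that comes to -69.7 kcal/mol between the minima at the two ends of the path, in electronic energy at B3LYP-D3(BJ)/6-31G(d)//B3LYP-D3(BJ)/def2-SVP in the gas phase. The change of functional brings a reaction energy that comes to -76.9 kcal/mol between the minima at the two ends of the path, in electronic energy at ωB97X-D/def2-SVP//B3LYP-D3(BJ)/def2-SVP in the gas phase. Its pairing with the other basis set comes to a reaction energy that comes to -70.8 kcal/mol between the minima at the two ends of the path, in electronic energy at ωB97X-D/def2-TZVP//B3LYP-D3(BJ)/def2-SVP in the gas phase. The remaining level yields a reaction energy that comes to -69.4 kcal/mol between the minima at the two ends of the path, in electronic energy at M06-2X/6-311+G(d,p)//B3LYP-D3(BJ)/def2-SVP in the gas phase.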